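Which bonds have to be made and broken in `Fc1c(F)c(F)c(C[C:9]#[CH:5])c(F)c1F.Cl[B:8](Cl)[Cl:1]>>Fc1c(F)c(F)c(C/[C:9](=[CH:5]/[B:8](Cl)Cl)[Cl:1])c(F)c1F`, and what stands on each side of this step?

C5-B8 and C9-Cl1 are the two bonds to make, and B8-Cl1 is the one to break. As drawn, from left to right, this step is a haloboration of an alkyne, boron and the halogen adding to one side over four centres.

Take the left side of the arrow to begin with, which holds two molecules. The organic one, `[CH:5]#[C:9]Cc1c(F)c(F)c(F)c(F)c1F`, is a benzene ring with five fluorine atoms on it, and the sixth ring position bears a methylene group that leads to the alkyne. In that alkyne, C9 is the inner carbon, joined to the methylene group, and C5 is the outer carbon, which carries a hydrogen. The second molecule, `Cl[B:8](Cl)[Cl:1]`, is boron trichloride, with three chlorine atoms on B8. Cl1 is the one of those three that changes partner.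

The right side holds a single molecule, `Fc1c(F)c(F)c(C/[C:9]([Cl:1])=[CH:5]/[B:8](Cl)Cl)c(F)c1F`, and it contains every atom of the two molecules on the left. Here C5 bears its hydrogen and B8, while C9 bears Cl1 and the methylene group. B8 has two chlorine atoms left on it. The four centres of the step are C5, C9, B8 and Cl1. C5-C9, a triple bond on the left, is drawn as a double bond on the right. That double bond is drawn with a defined geometry: B8 and Cl1 stand on the same side of it, and the hydrogen on C5 shares the opposite side with the methylene group.

The class is one in which two molecules become one; the two reaction energies told here are taken between the separate, relaxed molecules of the two sides, as the product side's energy less the reactant side's; geometries, harmonic frequencies and energies are all computed at B3LYP-D3(BJ)/def2-SVP in the gas phase; 298.15 K, every species an ideal gas at 1 atm; the entropy term means minus the temperature times the entropy of the product side less that of the reactant side, so lost entropy shows as a plus. The electronic reaction energy of this step, -24.9 kcal/mol, becomes -10.7 kcal/mol in free energy: the correction amounts to +14.2 kcal/mol. Two molecules end as one, so free motion has turned into vibration: the entropy term alone comes to +11.7 kcal/mol; the rest of the correction, +2.5 kcal/mol, is zero-point energy and thermal enthalpy. Taking every class together, over 30,148 computed steps in which two molecules become one, none larger than 28 non-hydrogen atoms, the middle one of the corrections is +18.1 kcal/mol; four in five stay between +16.0 kcal/mol and +19.8 kcal/mol; where no class is known, the rule by the count of molecules serves: add 18.1 kcal/mol to the electronic reaction energy and keep a margin of 2.1 kcal/mol. The margin is too narrow for some kinds of joining, though, whose correction is only about 15 kcal/mol. Counting this class alone, 87 steps give a median correction of +13.9 kcal/mol, four in five between +12.8 kcal/mol and +15.1 kcal/mol; the step told here stands inside that range. With the class known, add 13.9 kcal/mol to a further step's electronic reaction energy to get the one in free energy, with a margin of 1.2 kcal/mol, and at least four in five of the counted corrections lie that near the median; neither margin says how accurate a reaction energy is at this level: each measures the spread of the correction. Worked on this step, the rule by the count of molecules gives -6.8 kcal/mol; the calculation has -10.7 kcal/mol; the two lie 3.9 kcal/mol apart, outside the count's margin of 2.1 kcal/mol. With the class's median instead, -24.9 kcal/mol plus 13.9 kcal/mol makes -11.0 kcal/mol, 0.3 kcal/mol away from the computed -10.7 kcal/mol, inside the class's margin of 1.2 kcal/mol; of the two the class's rule lands nearer.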